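In `N#CC[N:5]=[N+:6]=[N-:2].CC/[CH:9]=[CH:1]\C>>CC[C@H:9]1[N:2]=[N:6][N:5](CC#N)[C@H:1]1C`, the azide carries a cyanomethyl group on N5, a methylene carbon that bears the cyano group; N6, in the middle of the nitrogen chain, has the formal positive charge, and the terminal N2 has the formal negative charge. The other reactant is an open-chain alkene of five carbons with one hydrogen on each doubly bonded carbon: C1 bears a methyl group, C9 bears an ethyl group, and these two groups are drawn cis across the C1-C9 double bond. The step drawn here, read from left to right, is a 1,3-dipolar cycloaddition of an azide to an alkene. The product `CC[C@H:9]1[N:2]=[N:6][N:5](CC#N)[C@H:1]1C` is a triazoline, a ring of five atoms running C9, N2, N6, N5, C1. N5-C1 forms, joining the nitrogen with the cyanomethyl group to the methyl-bearing carbon. N2-C9 forms, joining the terminal nitrogen to the ethyl-bearing carbon. C1-C9 drops to a single bond, and N5-N6 drops to a single bond; no pair of atoms bonded on the left is separated on the right. N5 now has three bonds to heavy atoms, N2 and N6 share the one double bond of the ring, and the product is drawn with no formal charges. C1 and C9 are both stereocentres in the drawing.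

A reaction energy is the difference between the separate, relaxed molecules of the two sides; only the level of the energy changes: the geometries are those of B3LYP-D3(BJ)/def2-SVP; the energies are electronic, in the gas phase. For this step the calculation gives a reaction energy of -32.6 kcal/mol at B3LYP-D3(BJ)/def2-SVP and of -25.8 kcal/mol at B3LYP-D3(BJ)/def2-TZVP: the reaction energy shifts by +6.8 kcal/mol. Within the class, over 636 counted steps, the shift has a median of +6.8 kcal/mol, eight of ten from +6.1 kcal/mol to +8.1 kcal/mol; this step is among those counted and lies inside that span. On a further step of the class, add 6.8 kcal/mol to the value at B3LYP-D3(BJ)/def2-SVP, and the result estimates its reaction energy at B3LYP-D3(BJ)/def2-TZVP, usually to within 1.3 kcal/mol, as far as that span reaches from the median; what the margin covers is the shift's spread among the counted steps, not the error of either level. Worked on this step, -32.6 kcal/mol plus 6.8 kcal/mol makes -25.8 kcal/mol: the value at B3LYP-D3(BJ)/def2-TZVP, to the tenth.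

How often such an estimate holds was counted on some computed cases of the class; for further cases it may hold less often.

With the geometries unchanged, a better level, ωB97M-V/def2-TZVP, gives this step a reaction energy of -36.0 kcal/mol.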